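The groups on and next to the reacting atoms come first, and the drawing shows them: `C/C(C1OCCO1)=[C:3]1/[CH2:5][C:8](=O)[O:1]1>>CC(C1OCCO1)=[C:3]=[CH2:5].O=[C:8]=[O:1]`. The step drawn here, read from left to right, is a loss of carbon dioxide from a 4-alkylidene beta-lactone to an allene. The reactant is a lactone built on a four-membered ring of one oxygen and three carbons. In that ring O1 is the ester oxygen, C8 is the carbonyl carbon, C5 is a plain methylene and C3 is an alkene carbon. The outer double bond from C3 runs to a carbon bearing a methyl group and a dioxolane ring. That dioxolane is a five-membered ring with two oxygens, attached through the carbon between them. The product side holds two molecules. One is the allene, with the methyl group and the dioxolane ring on one end carbon and a methylene end, C5, at the other. The other is carbon dioxide, made up of C8, O1 and the former carbonyl oxygen. Two bonds of the lactone ring break: C5-C8 and O1-C3. No bond joins two atoms that were apart in the reactant. Each product takes one edge of the old ring. In the allene, C5-C3 rises to a double bond, and C3 is the middle carbon with two double bonds. In carbon dioxide, C8-O1 rises to a double bond, and C8 is the central carbon. Throughout this class one molecule becomes two; a single level serves throughout, B3LYP-D3(BJ)/def2-SVP in the gas phase, for geometries and harmonic frequencies too; for both reaction energies the reactant side's energy is taken off the product side's: a difference between the separate, relaxed molecules of the two sides. The correction of this step is -3.1 kcal/mol: its reaction energy is 2.9 kcal/mol in electronic energy and -0.2 kcal/mol with zero-point energy. Zero-point energy is what vibrations hold even at absolute zero; two molecules made from one have fewer vibrations together than the one had. Across all classes, over 8,144 computed steps in which one molecule becomes two (none larger than 24 non-hydrogen atoms), the median correction is -3.8 kcal/mol, four in five from -5.0 kcal/mol to -2.4 kcal/mol; for any such step of a class not counted here: take 3.8 kcal/mol off its electronic reaction energy; margin 1.4 kcal/mol. Within the class, over 60 counted steps, the correction has its median at -3.1 kcal/mol; -3.3 kcal/mol to -2.9 kcal/mol holds four of five; this step's own correction lies inside that range. The reaction energy with zero-point energy of a further step of this class is estimated by its electronic reaction energy less 3.1 kcal/mol, the margin being 0.2 kcal/mol, as far as that range reaches from the median; a margin here is on the correction alone, not on the reaction energy's own accuracy. The coarser rule, worked on this step, gives -0.9 kcal/mol where the calculation has -0.2 kcal/mol: 0.7 kcal/mol apart, inside the coarser rule's margin of 1.4 kcal/mol. With the class's median, 2.9 kcal/mol less 3.1 kcal/mol, the estimate for this step, -0.2 kcal/mol, meets the computed value to the tenth; the nearer estimate is the class's.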